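`C[C:5](=O)[O:1]/[CH:4]=[N:9]/c1cccc(C#N)c1>>C[C:5](=O)[N:9](c1cccc(C#N)c1)[CH:4]=[O:1]`

`CC(C)/[N:9]=[CH:4]/[O:1][C:5](C)=O>>CC(C)[N:9]([C:5](C)=O)[CH:4]=[O:1]`

The two reactions shown share their class: either one, taken from left to right as drawn, is a Mumm rearrangement.

One group separates the two reactions: N9 bears a 3-cyanophenyl group in the 3-cyanophenyl member and an isopropyl group in the isopropyl member. On the left-hand side of each stands a single molecule, in which an acetyl group is attached through its carbonyl carbon C5 to O1, O1 is bonded to the CH carbon C4, and C4 is joined by a double bond to N9. The right-hand side is also a single molecule, in which N9 carries three substituents: the acetyl group through C5, a formyl group made up of C4 and O1, and the group that varies. For both members, the right-hand side has the new bond N9-C5, and O1-C5 is gone. C4-O1 rises to a double bond, and C4-N9 drops to a single bond. On each side the varied group is attached directly to N9, an atom whose bonds change. In the 3-cyanophenyl member the attachment runs through a ring carbon, and the cyano group stands at the meta position, two ring bonds from that carbon. In the isopropyl member the attachment runs through the carbon bearing the two methyl groups.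

Right-hand side less left-hand side, taken between the reactant and the product, each at its lowest located minimum: that is either member's reaction energy; the reaction energies compared are electronic ones, for the gas phase; the structures of reactants and products were optimised once, at B3LYP-D3(BJ)/def2-SVP, and both levels use them; lower means more negative or less positive, and a lower member is named only where the two differ by more than 1.0 kcal/mol.

At M06-2X/def2-TZVP the reaction energy of the 3-cyanophenyl member is -13.4 kcal/mol and that of the isopropyl member -13.2 kcal/mol; the two differ by 0.2 kcal/mol: too close to call.

The reaction energies at ωB97M-V/def2-TZVP are -14.6 kcal/mol (the 3-cyanophenyl member) and -13.5 kcal/mol (the isopropyl member): a difference of 1.1 kcal/mol, and the 3-cyanophenyl member lies lower.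

Subtracting the 3-cyanophenyl member's reaction energy from the isopropyl member's gives the energy of a formal exchange: the isopropyl member's reaction forwards, the 3-cyanophenyl member's backwards.

The step from M06-2X/def2-TZVP to ωB97M-V/def2-TZVP changes the reaction energy of the 3-cyanophenyl member by -1.2 kcal/mol and that of the isopropyl member by -0.3 kcal/mol: the difference goes from +0.2 kcal/mol to +1.1 kcal/mol, a change of 0.9 kcal/mol.

The count for this class covers 136 pairs built from 109 reactions: signs aside, the median is 0.3 kcal/mol for a reaction energy's shift and 0.2 kcal/mol for a difference's change, and 1.0 kcal/mol bounds the change in eight pairs out of ten; a lower member can be named at M06-2X/def2-TZVP in 103 pairs: at ωB97M-V/def2-TZVP the same member is lower in 102, the other in none, and the call is too close in 1; this pair was itself counted.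

Given a further pair from this class, take the difference at ωB97M-V/def2-TZVP to be its value at M06-2X/def2-TZVP: within 1.0 kcal/mol of that value eight times out of ten; in 102 of the 103 ranked pairs the lower member stays the same; the 0.2 kcal/mol of a difference compares with 0.3 kcal/mol for a reaction energy on its own: larger, though not double; the 1.0 kcal/mol reflects how the differences scatter, not how accurate either level is.

Carried over unchanged, this pair's difference would be off by 0.9 kcal/mol, within the 1.0 kcal/mol allowed; the call is too close at M06-2X/def2-TZVP; at ωB97M-V/def2-TZVP the lower reaction energy belongs to the 3-cyanophenyl member.

How often such an estimate holds was counted on some computed cases of the class; for further cases it may hold less often.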